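`CC(=O)[CH:4]=[N+:5]=[N-:1].CCOC(=O)C[C:8]#[CH:7]`

Let us start with what stands on the board. An acetyl group sits on C4, the diazo carbon of `CC(=O)[CH:4]=[N+:5]=[N-:1]`, and C4 also carries one hydrogen. Next to C4 come N5 and then the terminal nitrogen N1. In `CCOC(=O)C[C:8]#[CH:7]` the alkyne carbon C7 carries a hydrogen, while C8 carries a methylene group, and the ester group sits on that methylene.

We draw the whole step as `CC(=O)[CH:4]=[N+:5]=[N-:1].CCOC(=O)C[C:8]#[CH:7]>>CCOC(=O)C[C:8]1=[CH:7][C@@H:4](C(C)=O)[N:5]=[N:1]1`.

The step drawn here, read from left to right, is a 1,3-dipolar cycloaddition of a diazo compound to an alkyne.

Two bonds form, C4-C7 and N1-C8. The product `CCOC(=O)CC1=C[C@@H](C(C)=O)N=N1` holds a ring of five atoms.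

How hard should this be? We can follow the reasoning of a forecaster who saw only the structures. The forecaster reasoned that the acetyl group would pull electron density out of the dipole and make it a poorer nucleophile. One saturated carbon should insulate the ester group from the triple bond, and that group should do little to activate the alkyne. The forecaster judged the electronic match mediocre. It expected a barrier in the range typical of such additions. For the overall energy, the forecaster reasoned that two sigma bonds replace two pi bonds, and that this should make the step strongly exothermic. Losing the delocalised diazo unit should offset part of that gain, and closing the ring should cost a little too.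

Now we need an energy. Here the level is ωB97M-V/def2-TZVP//B3LYP-D3(BJ)/def2-SVP in the gas phase, energies are told in electronic energy and a barrier is measured from the separated molecules, save where something else is named.

For the saddle point the calculation gives a 15.4 kcal/mol barrier at ωB97M-V/def2-TZVP//B3LYP-D3(BJ)/def2-SVP in the gas phase, in electronic energy, above the separated molecules.

The blind forecast of 19.0 kcal/mol for the barrier in electronic energy above the separated molecules at ωB97M-V/def2-TZVP//B3LYP-D3(BJ)/def2-SVP in the gas phase was 3.6 kcal/mol too high.

Let us walk through the kinds of energy for this same saddle point. With the zero-point term included, we write a 16.7 kcal/mol barrier at ωB97M-V/def2-TZVP//B3LYP-D3(BJ)/def2-SVP in the gas phase, in electronic energy with zero-point energy, above the separated molecules. Turning to enthalpy, we have a 16.1 kcal/mol barrier at ωB97M-V/def2-TZVP//B3LYP-D3(BJ)/def2-SVP in the gas phase, in enthalpy, above the separated molecules.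

The free energy of activation is the gap in free energy between the saddle point and its starting point, and it is the quantity that enters a rate expression. For our pair the calculation arrives at a 30.1 kcal/mol barrier at ωB97M-V/def2-TZVP//B3LYP-D3(BJ)/def2-SVP in the gas phase, in free energy (harmonic, 1 atm), above the separated molecules. Treating the low modes differently, we get a 30.7 kcal/mol barrier at ωB97M-V/def2-TZVP//B3LYP-D3(BJ)/def2-SVP in the gas phase, in free energy (low modes after Grimme, 1 atm), above the separated molecules. Moving to the other standard state, we note a 28.2 kcal/mol barrier at ωB97M-V/def2-TZVP//B3LYP-D3(BJ)/def2-SVP in the gas phase, in free energy (harmonic, 1 M), above the separated molecules. With both choices made, the board shows a 28.8 kcal/mol barrier at ωB97M-V/def2-TZVP//B3LYP-D3(BJ)/def2-SVP in the gas phase, in free energy (low modes after Grimme, 1 M), above the separated molecules.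

Now the zero of the count. The two partners also form a complex at the reactant end of the path, and that minimum is a starting point of its own. From there the calculation has a 22.4 kcal/mol barrier at ωB97M-V/def2-TZVP//B3LYP-D3(BJ)/def2-SVP in the gas phase, in electronic energy, above the complex of the two partners. In free energy we find a 25.5 kcal/mol barrier at ωB97M-V/def2-TZVP//B3LYP-D3(BJ)/def2-SVP in the gas phase, in free energy (harmonic, 1 atm), above the complex of the two partners.

Where does the step lead? We first write a -40.7 kcal/mol reaction energy at B3LYP-D3(BJ)/def2-SVP in the gas phase, in electronic energy, between the minima at the two ends of the path. Beside it we put a -45.2 kcal/mol reaction energy at ωB97M-V/def2-TZVP//B3LYP-D3(BJ)/def2-SVP in the gas phase, in electronic energy, between the minima at the two ends of the path. We finish with a -52.3 kcal/mol reaction energy at ωB97M-V/def2-TZVP//B3LYP-D3(BJ)/def2-SVP in the gas phase, in electronic energy, between the separate, relaxed molecules of the two sides.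

The blind forecast of -42.0 kcal/mol for the reaction energy in electronic energy between the separate, relaxed molecules of the two sides at ωB97M-V/def2-TZVP//B3LYP-D3(BJ)/def2-SVP in the gas phase was 10.3 kcal/mol too high.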